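In `C=[C:9](/[C:7](N)=[CH:4]\C)[CH:3](N)[NH2:1]>>[H]/[N:1]=[CH:3]\N.C=[C:9]=[C:7](N)[CH2:4]C`, which bonds have to be made and broken, and how high is the barrier?

C4-H1 has to be made, and N1-H1 and C3-C9 have to be broken. This step is classed by the bonds that change in it: a carbon-hydrogen bond forms, a carbon-carbon bond breaks, a hydrogen-nitrogen bond breaks, a carbon-carbon single bond becomes a double bond, a carbon-nitrogen single bond becomes a double bond and a carbon-carbon double bond becomes a single bond; the other members are steps that start from one molecule, taken from two public data sets and computed anew, that share this pattern. The sorting looks at the changing bonds and at which of them share an atom, at nothing beyond in the molecule; the members hold up to 10 non-hydrogen atoms.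

Take the reactant atom by atom. It is one open-chain molecule with two carbon-carbon double bonds. C9 carries a terminal methylene group through one of them and has single bonds to C7 and C3. C7 carries an amino group and is double-bonded to C4, and C4 bears a methyl group and one hydrogen. C3 bears one hydrogen and two nitrogens: N1 and an unlabelled amino nitrogen. N1 has two hydrogens, and H1 is one of them. C3-C9 divides the chain into two parts: C3 with its two nitrogens on one side, and C9 with C7 and C4 on the other. At the saddle point the reacting atoms H1, N1, C3, C9, C7 and C4 form a ring of six atoms.

Two molecules result. In `[H]/[N:1]=[CH:3]\N`, C3-N1 rises to a double bond, and N1 now bears one hydrogen. In `C=[C:9]=[C:7](N)[CH2:4]C`, C7-C9 rises to a double bond and C7-C4 drops to a single bond. C9 now stands between two double bonds, and C4 bears two hydrogens and its methyl group.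

Both barriers count from the minimum at the reactant end of the path, at B3LYP-D3(BJ)/def2-SVP, with geometries and harmonic frequencies of that level, as an ideal gas at 298.15 K and 1 atm; in this class one molecule passes through the saddle point. To reach a free energy of activation the electronic barrier is corrected for zero-point energy, for thermal enthalpy and, through minus the temperature times its change, for entropy. The electronic barrier of this step, 52.5 kcal/mol, becomes 49.2 kcal/mol in free energy: the correction amounts to -3.3 kcal/mol. Counted over 44 of the class's steps, the correction has a median of -4.2 kcal/mol; the middle four fifths reach from -5.0 kcal/mol to -2.7 kcal/mol; the step told here lies inside that range. An estimate for a further step of the class: its electronic barrier with 4.2 kcal/mol taken off, give or take 1.5 kcal/mol; at least four counted steps in five bear that out. On this step the rule predicts 48.3 kcal/mol, the calculation finds 49.2 kcal/mol, 0.9 kcal/mol away, inside the margin.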